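A: The forecaster saw the drawn structures, the bonds that change, the level and the medium. It saw no number of the calculation, neither an energy nor a length. The drawing is `C[N:8](O)[C:1](=[O:6])[C:9]#N>>[O+:6]#[C-:1].C[N:8](O)[C:9]#N`.

B: Read it off for me. What stands around C1 on the left?

A: C1 carries O6 as a carbonyl oxygen, along with N8 and C9. N8 also bears a methyl group and a hydroxy group, and C9 is the carbon of the cyano group. On the right, C1 and O6 stand alone as carbon monoxide, and the cyano group sits on N8, which keeps its methyl and hydroxy groups.

B: Which bonds are involved, then?

A: N8-C9 forms. C1-C9 breaks, and N8-C1 breaks. C1-O6 is drawn double on the left and triple on the right. Two bonds break and one forms, and carbon monoxide leaves as a molecule of its own.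

B: How did the forecaster picture that?

A: The forecaster pictured a shift of the cyano group from C1 onto N8. It expected N8, C1 and C9 to make a three-membered arrangement on the way, while the carbon-oxygen bond would shorten toward a triple bond.

B: And the cost of it?

A: It thought the step would be very demanding, since C1 would have to give up both partners with no good low-energy route open. It reasoned that the three-membered arrangement would carry little stabilization. It also reasoned that the cyano group could bridge the two centers and help a little.

B: Where on the path did it put the saddle point?

A: The forecaster judged the products to be unstable relative to the reactant, so it concluded that the transition state should be central. It expected N8-C1 to be considerably stretched there and N8-C9 to be only partly made. It guessed a figure for the barrier and a length for each of those two bonds.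

B: On to the calculation. How high is the step?

A: What follows is electronic energy at ωB97M-V/def2-TZVP on geometries from B3LYP-D3(BJ)/def2-SVP in the gas phase wherever nothing else is named, with each barrier counted from the minimum at the reactant end of the path. In the calculation, on the geometries optimised at B3LYP-D3(BJ)/def2-SVP, the saddle point's and those of the minima on both sides, the barrier in electronic energy above the minimum at the reactant end of the path in the gas phase comes to 79.2 kcal/mol at B3LYP-D3(BJ)/def2-SVP, 80.5 kcal/mol at M06-2X/def2-TZVP and 79.5 kcal/mol at ωB97M-V/def2-TZVP. The blind forecast of 52.0 kcal/mol for the barrier in electronic energy above the minimum at the reactant end of the path at ωB97M-V/def2-TZVP//B3LYP-D3(BJ)/def2-SVP in the gas phase lies 27.5 kcal/mol under the calculated value.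

B: And the two ends of the path, set against each other?

A: The energy balance comes out as a 17.2 kcal/mol reaction energy in electronic energy between the minima at the two ends of the path at ωB97M-V/def2-TZVP//B3LYP-D3(BJ)/def2-SVP in the gas phase.

B: Now the geometry. What is the starting length of N8-C1?

A: The optimised structure has N8-C1 measuring 1.37 Å at the reactant end of the path. Next comes N8-C1 measuring 1.83 Å at the transition state. The forecast of 1.80 Å for N8-C1 is 0.03 Å shorter than the calculated value and counts as a hit.

B: And N8-C9, the bond that forms?

A: The computed path has N8-C9 measuring 1.34 Å at the product end of the path and N8-C9 measuring 1.59 Å at the transition state. The forecast of 1.85 Å for N8-C9 is 0.26 Å longer than the calculated value.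

B: What about C1-C9, the other bond that breaks?

A: There the optimised structures give C1-C9 measuring 1.48 Å at the reactant end of the path and C1-C9 measuring 1.44 Å at the transition state.

B: Those are distances. What of the bonding itself?

A: The charges are IAO charges and the bond orders are of Wiberg's kind, in the IAO basis, at B3LYP-D3(BJ)/def2-SVP. On that footing the calculation gives N8-C1 with a bond order of 0.49 at the transition state and N8-C9 with a bond order of 0.65. Beside these stand C1-C9 with a bond order of 1.03 and C1-O6 with a bond order of 2.12. The bond order of C1-C9 at the transition state, 1.03, is larger than that of N8-C1, 0.49.

B: And the charges on the three atoms that share these bonds?

A: The pair at the carbonyl carbon is C1 with a charge of 0.39 e at the reactant end of the path and C1 with a charge of 0.44 e at the transition state. At the nitrogen the pair is N8 with a charge of 0.00 e at the reactant end of the path and N8 with a charge of -0.04 e at the transition state. The cyano carbon has C9 with a charge of 0.08 e at the reactant end of the path and C9 with a charge of 0.08 e at the transition state.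

B: How far has each bond travelled?

A: N8-C1 has covered 59% of the way to its product bond order, and N8-C9 has covered 55% of the way to its product bond order. C1-C9 has covered -5% of the way to its product bond order. N8-C1 is further along than C1-C9 at the transition state, and N8-C9 is further along than C1-C9 at the transition state.

B: And the sequence along the path?

A: Along the path N8-C1 and N8-C9 change together, and along the path C1-C9 lags behind N8-C1. Along the path N8-C9 changes before C1-C9. The path runs in two stages through a single transition state, with no minimum between them.

B: Last, the position of the saddle point on the path.

A: On average the three forming and breaking bonds stand at 36% of their change in bond order at the transition state. The blind forecast that the transition state would be central does not hold: the saddle point is early.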